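The bonds to be made and broken stand in the reaction as drawn, `COCC(C)(C)[CH:7]=[O+:3][BH3-:6]>>COCC(C)(C)[CH2:7][O:3][BH2:6]`: H6-C7 forms and B6-H6 breaks. As drawn, from left to right, this step is a hydride shift from boron to carbon in the Lewis adduct of a borane and a carbonyl compound. On the left is a single molecule with formal charges, positive on O3 and negative on B6. B6 bears H6 and two further hydrogens and is bonded to O3. O3 is doubly bonded to C7, the carbonyl carbon of the aldehyde. C7 carries one hydrogen of its own and is bonded to a carbon that bears two methyl groups and a methoxymethyl group. On the right stands a neutral molecule with no formal charges. C7-O3 drops to a single bond, and C7 is a methylene carbon holding the former H6 and its original hydrogen. O3 links C7 to B6, and B6 carries two hydrogens and has three bonds in all. Both levels are run on one set of geometries, from B3LYP-D3(BJ)/def2-SVP; all energies are electronic energies in the gas phase; each reaction energy is taken between the reactant and the product, each at its lowest located minimum. This step's reaction energy is -38.2 kcal/mol at B3LYP-D3(BJ)/def2-SVP and -37.0 kcal/mol at B3LYP-D3(BJ)/def2-TZVP: a shift of +1.2 kcal/mol. Within the class, over 253 counted steps, the median shift is +1.1 kcal/mol and eight of ten fall between +0.3 kcal/mol and +1.5 kcal/mol; among those counted, this step lies inside that span. With a further step of this class in hand, add 1.1 kcal/mol to its reaction energy at B3LYP-D3(BJ)/def2-SVP to estimate the one at B3LYP-D3(BJ)/def2-TZVP, give or take 0.8 kcal/mol, that span's farthest reach from its median; the margin tells how well the one level can stand in for the other in this class, not how accurate either is. For this step the rule yields -38.2 kcal/mol plus 1.1 kcal/mol, that is -37.1 kcal/mol; the value computed at B3LYP-D3(BJ)/def2-TZVP is -37.0 kcal/mol; the two values lie 0.1 kcal/mol apart, inside the margin.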